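`CC(=O)[C:1]([CH:9]=[CH2:3])=[N+:4]=[N-:7]`

An acetyl group and a vinyl group sit on one carbon, C1, in the reaction `CC(=O)[C:1]([CH:9]=[CH2:3])=[N+:4]=[N-:7]>>CC(=O)[C:1]1=[CH:9][CH2:3][N:7]=[N:4]1`. As drawn, from left to right, this step is a 1,5-electrocyclisation of a vinyldiazo compound to a 3H-pyrazole. C1 is also the carbon of the diazo unit, whose inner nitrogen N4 carries a formal positive charge and whose terminal nitrogen N7 carries a formal negative one. The vinyl group is made up of C9, which bears one hydrogen and is joined to C1, and C3, a methylene end with two hydrogens. The new bond is C3-N7, which closes a five-membered ring of C1, C9, C3, N7 and N4, and the product carries no formal charges. C3-C9 and C1-N4 drop to single bonds, and C9-C1 rises to a double bond. Every barrier here is an electronic energy at B3LYP-D3(BJ)/def2-SVP; the structures are the gas-phase ones throughout, and a solvent model is laid on them in single-point calculations; each barrier stands above the reactant at its lowest located minimum. The barrier of this step is 28.3 kcal/mol in a conductor-like polarizable continuum model of acetonitrile, 27.6 kcal/mol in the SMD (solvation model based on density) continuum model of acetonitrile: the change of model shifts the barrier by -0.7 kcal/mol. Looking at all 97 counted steps of this class, the median shift of the barrier is -0.6 kcal/mol; eight of ten lie between -0.7 kcal/mol and -0.3 kcal/mol; this step, itself counted, lies at the lower edge of that span. With a further step of the class in view, take 0.6 kcal/mol off its barrier in the conductor-like model of acetonitrile to estimate the one in the SMD model of acetonitrile, plus or minus 0.3 kcal/mol (so far does the span reach from its median); the margin takes up the spread of the shift: how near a continuum model comes to a real solvent is another matter. Worked through for this step, 28.3 kcal/mol less 0.6 kcal/mol equals 27.7 kcal/mol; the calculation in the SMD model of acetonitrile gives 27.6 kcal/mol; the two lie 0.1 kcal/mol apart, inside the margin; had nothing been taken off, 0.7 kcal/mol would lie between the two.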